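Student: If I only have the two structures in front of me, how do I work out where along the path each bond gives way in this ring closure, and how high the climb is?

Start with what is drawn. The reactant is `CCOC(O)(O)C=O`, written with labels as `C[CH2:1]OC(O)(O)[CH:5]=[O:2]`. C1 is the methylene carbon of an ethyl group: it bears a methyl group, the hydrogen H1 and an ether oxygen. That oxygen leads to a carbon carrying two hydroxyl groups, and this carbon is joined to the aldehyde carbon C5, whose double-bonded oxygen is O2. The product is `C[CH:1]1OC(O)(O)[CH:5]1[OH:2]`. In it C1, the ether oxygen, the carbon with the two hydroxyl groups and C5 make up a ring of four atoms, and C5 carries a hydroxyl group.

So the list of changes can be read off directly. C1-C5 forms, and O2-H1 forms. C1-H1 breaks. C5-O2 drops to a single bond. The reacting atoms C1, H1, O2 and C5 form a ring of four atoms at the transition state.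

What would one expect with nothing but these drawings? The forecaster reasoned that the ether oxygen on C1 would weaken the bond to H1 and would steady positive character on C1. From this it expected C1-H1 to change before C1-C5. The forecaster judged the step to be strongly uphill, since a small ring would be built and a carbonyl double bond would be given up. It therefore expected a late transition state. The forecaster pictured one passage over one saddle, and it expected no intermediate on the way. For the height, the forecaster thought of thermal ene-type reactions of unactivated partners and guessed a barrier of that kind.

Now walk along the computed path. Two conventions are needed beforehand: the level is B3LYP-D3(BJ)/def2-SVP in the gas phase and the energies are given in electronic energy, unless something else is named; a barrier is counted from the minimum at the reactant end of the path. Also, the bond orders are of Wiberg's kind, in the IAO basis and the charges are IAO charges.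

Look at a point close to the reactant end and ask where C1 stands relative to C5, and where H1 stands relative to O2. In the calculation, at 22% of the stretch of the path in which the bonds change the electronic energy at B3LYP-D3(BJ)/def2-SVP in the gas phase is 41.1 kcal/mol above the minimum at the reactant end of the path, with C1-C5 at 2.12 Å (bond order 0.09), O2-H1 at 1.88 Å (0.00), C1-H1 at 1.08 Å (0.76).

Next, go on toward the product end and look at the same three bonds again, with an eye on which atom H1 now belongs to. There, at 76% of that stretch the energy is 78.4 kcal/mol, with C1-C5 at 1.85 Å (bond order 0.65), O2-H1 at 1.24 Å (0.41), C1-H1 at 1.61 Å (0.11).

Where between these two does the top of the path lie? According to the computed path, the transition state comes at 69% of the stretch of the path in which the bonds change. As to its position, the blind forecast that the transition state would be late does not hold: judged by how far the bond changes have come, the transition state is central.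

What about the sequence of the bonds? C1-H1 reaches half of its change at 55% of the stretch of the path in which the bonds change, while C1-C5 reaches half of its change at 68% of that stretch. For the hydrogen's new bond, O2-H1 reaches half of its change at 77% of that stretch. At the saddle point itself, C1-H1 is further along than C1-C5 at the transition state. On the question of sequence, the blind forecast that C1-H1 would change before C1-C5 along the path has the numbers leaning for it: they put C1-H1 ahead, though not by enough on every measure for a firm call.

Does the path pause anywhere? The forecast that the path would run in one stage holds: along the path the bonds change in one stage.

That leaves the height. The calculation finds an 82.4 kcal/mol barrier in electronic energy above the minimum at the reactant end of the path at B3LYP-D3(BJ)/def2-SVP in the gas phase. A single-point energy on the same geometries yields an 80.9 kcal/mol barrier in electronic energy above the minimum at the reactant end of the path at ωB97M-V/def2-TZVP//B3LYP-D3(BJ)/def2-SVP in the gas phase. Regarding the height, the blind forecast of 58.0 kcal/mol for the barrier in electronic energy above the minimum at the reactant end of the path at B3LYP-D3(BJ)/def2-SVP in the gas phase was 24.4 kcal/mol too low.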